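You asked what the saturated ring in this molecule does when it leaves its resting shape, and the answer begins at the drawing: `Cn1cc(-c2ccc([NH:8][C@@H:5]3[CH2:3][CH2:2][C@@H:1]([NH:4]c4ccc(C#N)cn4)[CH2:6][CH2:7]3)cc2)cn1`. Both geometries and energies stem from a neural network potential named OrbMol v2. Start at the far left end, at the methyl group on a pyrazole nitrogen. A carbon of that pyrazole carries a benzene ring, and the opposite corner of the benzene ring carries the amine nitrogen N8. N8 is bonded to C5, and there the aromatic stretch gives way to the saturated ring. Follow that ring round: C5-C7, C7-C6, C6-C1, C1-C2, C2-C3, and C3 back to C5. C1 sits across the ring from C5 and holds the other amine nitrogen, N4. From N4 the chain leads out to a pyridine, joining it at the carbon beside the pyridine nitrogen. A cyano group on the pyridine, across from that carbon, finishes the molecule at the other end.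

The motion is a cyclohexane ring moving out of its chair. C2, C3, C6 and C7 are methylene corners bearing hydrogens alone, while C5 and C1 each carry an arylamino arm. The drawing leaves some questions open. How do those arms stand on the ring at the start? What shape does the ring reach? How far does it pucker along the way? What does the move cost in energy?

Take the arms first. In the chair, N8 on C5 is equatorial and N4 on C1 is equatorial. A chair stands at the start and a twist-boat at the end. At the saddle point the ring's puckering amplitude comes to 0.60 Å; it is 0.58 Å in the chair and 0.79 Å in the twist-boat.

Now for the energies. Values are gas-phase electronic energy, measured from the starting minimum, if nothing else is said. The climb carries an 11.3 kcal/mol barrier in electronic energy and a free energy barrier of 11.2 kcal/mol at 298 K (low modes treated after Grimme). A single starting conformer stands behind the barrier. Counted from the start, the final form is 6.2 kcal/mol higher in electronic energy. The twist-boat sits behind 5.1 kcal/mol in electronic energy for the reverse step. In free energy at 298 K the end lies at 5.7 kcal/mol against the start. The potential imitates ωB97M-V with def2-TZVPD. The walk ends at the twist-boat, with the same bonds and the same arms on C5 and C1 as in the drawing. This is the first leg of a ring inversion; the way on to the other chair was not computed.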